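Which bonds have to be made and broken in this step, and what barrier should I allow for on a step of the same class?

The bonds to make and break stand in the labelled reaction, `FC(F)(F)[C:3]([CH2:7][O:1][CH:5]=[CH2:8])=[CH2:9]>>FC(F)(F)[C:3](=[CH2:7])[CH2:9][CH2:8][CH:5]=[O:1]`: C8-C9 has to be made and O1-C7 has to be broken. As drawn, from left to right, this step is a Claisen-type [3,3]-sigmatropic rearrangement of an allyl vinyl or allyl aryl ether, sulfide or amine.

Let us go through the reactant patiently. It is an ether, with O1 bonded to two carbons. On one side of O1 stands C7, a methylene carbon bonded to C3. C3 carries the trifluoromethyl group and a double bond to the methylene end C9. On the other side of O1 stands C5, which bears one hydrogen and a double bond to the methylene end C8. So the atoms C8, C5, O1, C7, C3 and C9 make up an open chain of six, with C8 and C9 as its two ends. The trifluoromethyl group stands on C3, and none of its own bonds change.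

As C8-C9 forms and O1-C7 breaks, four bonds change their order in the same step. C5-O1 rises to a double bond and C8-C5 drops to a single bond. C7-C3 rises to a double bond and C3-C9 drops to a single bond. At the saddle point, these six reacting atoms form a ring with the shape of a boat.

The product, `[CH2:7]=[C:3]([CH2:9][CH2:8][CH:5]=[O:1])C(F)(F)F`, is an aldehyde whose carbonyl carbon C5 is linked through C8 and C9 to C3, and C3 bears the trifluoromethyl group and the new methylene end C7.

Electronic energies in the gas phase, barriers from the reactant at its lowest located minimum; both levels on geometries from B3LYP-D3(BJ)/def2-SVP. This step's barrier reads 31.1 kcal/mol at B3LYP-D3(BJ)/def2-SVP and 30.2 kcal/mol at B3LYP-D3(BJ)/def2-TZVP, a move by -0.9 kcal/mol. Among the 2,091 steps of its class computed alike the median move is -1.3 kcal/mol; between -2.2 kcal/mol and -0.1 kcal/mol lie eight of ten: this step lies inside that span. In eight of ten or more of these steps the class's median, added to the barrier at B3LYP-D3(BJ)/def2-SVP, gave the barrier at B3LYP-D3(BJ)/def2-TZVP to within 1.2 kcal/mol: on a next step of the class computed alike allow for that much. For this step the sum is 29.8 kcal/mol and the barrier at B3LYP-D3(BJ)/def2-TZVP 30.2 kcal/mol: 0.4 kcal/mol apart, within the allowance.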